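Read `COC[c:2]1nc[cH:7][n:1][n:3]1.CO[C:4]#[CH:8]>>COC[c:2]1nc[cH:7][c:4](OC)[cH:8]1.[N:1]#[N:3]` and start with the bonds: C2-C8 and C7-C4 have to be made, C2-N3 and N1-C7 have to be broken. As drawn, from left to right, this step is a Diels-Alder reaction of a triazine or pyridazine with an alkyne in which dinitrogen leaves in the same kinetic step. From the saddle point the path followed at this level leads down to the aromatic ring and dinitrogen and passes the bicyclic adduct's geometry without stopping at a minimum. What are you looking at on the left? One molecule is a triazine, a six-membered ring with three nitrogen atoms, two of them neighbours. The other is methoxyethyne, a terminal alkyne. What sits at the reacting atoms? On the triazine, C2 carries a methoxymethyl group and stands between N3 and the third ring nitrogen, while C7 carries a hydrogen and stands next to N1. On the alkyne, C4 carries a methoxy group and C8 carries a hydrogen. And what do you find on the right? One product is a pyridine, a six-membered ring with one nitrogen atom. In that ring C8 stands between C2 and C4, and C4 is bonded to C7. C8-C4, a triple bond in the alkyne, is a ring bond here. The other product is dinitrogen, where you meet N1 and N3 again, joined by a triple bond. The geometries come from B3LYP-D3(BJ)/def2-SVP and stay the same at both levels; electronic energies in the gas phase are used throughout; reaction energies are differences between the separate, relaxed molecules of the two sides. For this step the calculation gives a reaction energy of -111.9 kcal/mol at B3LYP-D3(BJ)/def2-SVP and of -114.5 kcal/mol at ωB97M-V/def2-TZVP: the reaction energy shifts by -2.6 kcal/mol. Within the class, over 156 counted steps, the median shift is -2.1 kcal/mol, with eight of ten between -3.2 kcal/mol and -1.1 kcal/mol; this step is among those counted and lies inside that span. As to a further step of the class, the reaction energy at ωB97M-V/def2-TZVP is estimated as the one at B3LYP-D3(BJ)/def2-SVP less 2.1 kcal/mol; the margin is 1.1 kcal/mol (how far the span above reaches from its median); the margin tells how well the one level can stand in for the other in this class, not how accurate either is. Worked on this step, -111.9 kcal/mol less 2.1 kcal/mol makes -114.0 kcal/mol; the calculation at ωB97M-V/def2-TZVP has -114.5 kcal/mol; 0.5 kcal/mol apart, inside the margin.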